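What does this one step cost in energy? The structures come first: `c1(ccc([C@H]2N(O[C@H](c3ccccc3)[C@@]32[C:2]([O:5][CH2:8][CH:4]=[CH2:6])=[CH:9]CN(C3)[C@@H](c2ccccc2)C)c2ccccc2)cc1)C>>[C@@H:9]1([C:2]([C@]2([C@@H](c3ccccc3)ON([C@@H]2c2ccc(C)cc2)c2ccccc2)CN([C@@H](c2ccccc2)C)C1)=[O:5])[CH2:6][CH:4]=[CH2:8]`. The drawing shows the Claisen rearrangement of an allyl enol ether.

What has to change between the two sides? In the reactant, O5 joins C2 to the chain C8, C4, C6, with a double bond between C4 and C6 and another between C2 and C9. In the product, C6 is bonded to C9 and O5 has lost C8. So C6-C9 forms and C8-O5 breaks. C2-C9 becomes single, and O5-C2 turns into a double bond. C4-C8 becomes double, and C6-C4 becomes a single bond.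

What sits on these atoms? C9 carries a hydrogen and a ring methylene, which is bonded to the nitrogen bearing the phenylethyl group. C2 is bonded to the spiro carbon shared by this six-membered ring and a five-membered ring that holds a nitrogen-oxygen bond. The chain C8, C4, C6 carries only hydrogens.

How long are the two bonds in question? The reactant has C8-O5 of length 1.42 Å at the path's start. The saddle point has 2.19 Å for C6-C9 and 1.87 Å for C8-O5 in the transition state, and the product has C6-C9 measuring 1.54 Å at the product end of the path.

How much bonding is there across each at the saddle point? Here GFN2-xTB gave the Wiberg bond orders. The computed structure has a bond order of 0.35 for C6-C9 in the transition state and a bond order of 0.46 for C8-O5. In the chain, the transition state has a bond order of 1.38 for C4-C8 and a bond order of 1.53 for C6-C4. Around C2, it has a bond order of 1.43 for C2-C9 and a bond order of 1.38 for O5-C2.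

Now the price of reaching that structure. A neural network potential named OrbMol v2 produced the structures and energies. Barriers start from the minimum on the reactant side, as gas-phase electronic energy, except where stated. The computation finds a 36.9 kcal/mol barrier. A single initial conformer lies behind the barrier.

And where does the step finish? The two sides differ by a reaction energy that comes to -14.2 kcal/mol between the two end minima. The potential was built to copy ωB97M-V in def2-TZVPD. The energy of the saddle point was lowered by three tenths of a kcal/mol, to match DFT on related steps.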